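Which bonds do you have to make, and which do you have to break, in `C[c:3]1[n:4][n:6][cH:8][n:1][n:10]1.CC(=O)[C:7]#[CH:9]>>CC(=O)[C:7]1=[CH:9][C@@:3]2(C)[N:4]=[N:6][C@@H:8]1[N:1]=[N:10]2`? The step drawn here, read from left to right, is a Diels-Alder reaction of an azine with an alkyne. Take the new bonds now: C3-C9 and C8-C7 form. And which bonds break outright? As drawn, none does. Now look at the left side. One molecule is a six-membered ring of two carbons and four nitrogens, running C3, N4, N6, C8, N1, N10 and back to C3. The other is a four-carbon ketone with its triple bond between C9 and C7. What sits at the four reacting atoms? C3 carries a methyl group, C8 a hydrogen, C7 the acetyl group and C9 a hydrogen. What do you find on the right? One bicyclic molecule, with C3 and C8 as its bridgeheads, joined by three two-atom bridges: C9 and C7, N4 and N6, N10 and N1. How do the bonds in those bridges and at the bridgeheads differ from the left side? C9-C7 is now a double bond. C3-N10, C3-N4, N1-C8 and N6-C8 each drop to a single bond, and N10-N1 and N4-N6 each rise to a double bond. Each reaction energy is taken between the separate, relaxed molecules of the two sides; the comparison is of electronic energies in the gas phase; one set of geometries, optimised at B3LYP-D3(BJ)/def2-SVP, serves both levels. This step's reaction energy is -46.3 kcal/mol at B3LYP-D3(BJ)/def2-SVP and -40.8 kcal/mol at B3LYP-D3(BJ)/def2-TZVP, a shift of +5.5 kcal/mol. For this class (182 counted steps), the shift has its median at +5.2 kcal/mol; +4.1 kcal/mol to +6.1 kcal/mol holds eight of ten; among those counted, this step lies inside that span. With a further step of this class in hand, its reaction energy at B3LYP-D3(BJ)/def2-SVP plus 5.2 kcal/mol stands for the one at B3LYP-D3(BJ)/def2-TZVP, allowing 1.1 kcal/mol, as far as that span reaches from the median; such a margin covers the move from one level to the other and says nothing of the error left at the second. On this step: -46.3 kcal/mol plus 5.2 kcal/mol gives -41.1 kcal/mol; at B3LYP-D3(BJ)/def2-TZVP the calculation gives -40.8 kcal/mol, a gap of 0.3 kcal/mol, inside the margin; without the median shift the two values lie 5.5 kcal/mol apart.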